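`COC(=O)[C:1]1=[C:3](C(=O)OC)[CH2:4][C:8](=[O:2])[CH2:5]1`

Let us begin with what sits on the board. The reactant is a five-membered cyclic ketone with one ring double bond. C8 carries the carbonyl oxygen O2 and has two methylene neighbours, C4 and C5. C4 is bonded to C3, C5 is bonded to C1, and C1 and C3 share the ring double bond. Each of C1 and C3 bears a methyl ester group. We write the step out in full: `COC(=O)[C:1]1=[C:3](C(=O)OC)[CH2:4][C:8](=[O:2])[CH2:5]1>>COC(=O)[C:1]([C:3](C(=O)OC)=[CH2:4])=[CH2:5].[C-:8]#[O+:2]`. As drawn, from left to right, this step is a cheletropic loss of carbon monoxide from a cyclic ketone to a diene.

Now let us walk around the ring. C4-C8 breaks and C5-C8 breaks, so C8 leaves with O2 as carbon monoxide. C4-C3 rises to a double bond, C1-C5 rises to a double bond, C8-O2 rises to a triple bond, and C3-C1 drops to a single bond. The two methylene carbons end up as the termini of a diene, with the ester groups on its inner carbons.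

What should we expect from the structures alone? The forecaster reasoned that a monocyclic ketone would strongly resist giving up carbon monoxide. The forecaster reasoned that the effect of the ester groups would be roughly balanced between the two sides. It expected them to lower the barrier only mildly. The forecaster argued that breaking two carbon-carbon single bonds to make two pi bonds would cost electronic energy. It concluded that the reaction should be endothermic.

We fix our footing here: the level is ωB97M-V/def2-TZVP//B3LYP-D3(BJ)/def2-SVP in the gas phase and the energies are given in electronic energy, unless something else is named; a barrier is counted from the reactant at its lowest located minimum. How high is the saddle point? The calculation finds a barrier of 54.6 kcal/mol in electronic energy above the reactant at its lowest located minimum at ωB97M-V/def2-TZVP//B3LYP-D3(BJ)/def2-SVP in the gas phase. The blind forecast of 48.0 kcal/mol for the barrier in electronic energy above the reactant at its lowest located minimum at ωB97M-V/def2-TZVP//B3LYP-D3(BJ)/def2-SVP in the gas phase came out 6.6 kcal/mol too low.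

From where do we count? The path offers a starting point of its own, and from it we arrive at a barrier of 54.6 kcal/mol in electronic energy above the minimum at the reactant end of the path at ωB97M-V/def2-TZVP//B3LYP-D3(BJ)/def2-SVP in the gas phase.

Next we hold the structures still and vary the level. With the saddle point and the minima on both sides kept as optimised at B3LYP-D3(BJ)/def2-SVP, the barrier in electronic energy above the reactant at its lowest located minimum in the gas phase comes to 52.9 kcal/mol at B3LYP-D3(BJ)/def2-SVP, 52.8 kcal/mol at B3LYP/6-31G(d), 61.6 kcal/mol at ωB97X-D/def2-SVP and 54.6 kcal/mol at ωB97M-V/def2-TZVP. Let us take the shifts one at a time: in electronic energy in the gas phase, the change from B3LYP-D3(BJ)/def2-SVP to B3LYP/6-31G(d)//B3LYP-D3(BJ)/def2-SVP moves the barrier, counted from the reactant at its lowest located minimum, by 0.2 kcal/mol, which counts as about the same. For the second comparison, in electronic energy in the gas phase, the change from B3LYP-D3(BJ)/def2-SVP to ωB97X-D/def2-SVP//B3LYP-D3(BJ)/def2-SVP raises the barrier, counted from the reactant at its lowest located minimum, by 8.7 kcal/mol.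

Where does the step lead? Our step has a reaction energy in electronic energy between the separate, relaxed molecules of the two sides at ωB97M-V/def2-TZVP//B3LYP-D3(BJ)/def2-SVP in the gas phase that comes to 24.2 kcal/mol. The blind forecast of 15.0 kcal/mol for the reaction energy in electronic energy between the separate, relaxed molecules of the two sides at ωB97M-V/def2-TZVP//B3LYP-D3(BJ)/def2-SVP in the gas phase came out 9.2 kcal/mol too low. The path carries a reaction energy in electronic energy between the minima at the two ends of the path at ωB97M-V/def2-TZVP//B3LYP-D3(BJ)/def2-SVP in the gas phase that comes to 22.2 kcal/mol. The board also holds a reaction energy in electronic energy between the minima at the two ends of the path at B3LYP-D3(BJ)/def2-SVP in the gas phase that comes to 26.8 kcal/mol.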